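`COC[N+:7](=[CH2:8])[CH-:3]/[C:5](C)=[C:6](/C)[CH3:9]`

A: H9-C9 has to break and H9-C8 has to form in `COC[N+:7](=[CH2:8])[CH-:3]/[C:5](C)=[C:6](/C)[CH3:9]>>COC[N:7]([CH3:8])/[CH:3]=[C:5](/C)[C:6](C)=[CH2:9]`.

B: Name the class of what is drawn.

A: As drawn, from left to right, this step is a [1,6] shift of hydrogen from a methyl group, cis to the dipole on the far carbon of the vinyl group, to the methylene end of a vinyl azomethine ylide, giving an N-methyl-1-aminodiene.

B: Walk me through the atoms on the left-hand side.

A: C8 is the methylene carbon, joined to N7 by a double bond, and N7 carries the formal positive charge. N7 also bears a methoxymethyl group. Its remaining bond runs to C3, which carries the formal negative charge. C3 is joined to C5, and C5 is double-bonded to C6. C5 holds a methyl group. C6 holds a methyl group and also C9, a second methyl carbon, which carries H9.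

B: Now the right-hand side, bond by bond.

A: N7-C8 drops to a single bond. C5-C3 rises to a double bond. C6-C5 drops to a single bond. C9-C6 rises to a double bond. C8 is now a methyl carbon holding the former H9, and the right-hand side carries no formal charges.

B: Fix the terms for the numbers.

A: Here the level is B3LYP-D3(BJ)/def2-SVP in the gas phase, energies are told in electronic energy and a barrier is measured from the minimum at the reactant end of the path, save where something else is named. By bond order is meant the Wiberg bond order in the IAO basis.

B: Where does the transition state lie?

A: The transition state lies at 42% of the stretch of the path in which the bonds change.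

B: Look at H9-C8 and H9-C9 at that point.

A: At 42% of the stretch of the path in which the bonds change, the electronic energy at B3LYP-D3(BJ)/def2-SVP in the gas phase is 2.8 kcal/mol above the minimum at the reactant end of the path, with H9-C8 at 1.56 Å (bond order 0.32), H9-C9 at 1.25 Å (0.61).

B: How far have H9-C8 and H9-C9 changed in bond order at the transition state?

A: The two forming and breaking bonds have made 31% of their change in bond order at the transition state, on average: by that measure (under 40% early, over 60% late) it is early; where it lies on the way, in per cent of the stretch, is another measure.

B: How high is the barrier?

A: The calculation gives a 2.8 kcal/mol barrier above the minimum at the reactant end of the path, in electronic energy at B3LYP-D3(BJ)/def2-SVP in the gas phase. Beside it stands a 6.0 kcal/mol barrier above the minimum at the reactant end of the path, in electronic energy at ωB97M-V/def2-TZVP//B3LYP-D3(BJ)/def2-SVP in the gas phase.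

B: Tell me how the bonds change along the path.

A: Along the path the bonds change in one stage.

B: Take H9-C8 and H9-C9 once more, beyond the transition state.

A: At 99% of the stretch of the path in which the bonds change, the electronic energy at B3LYP-D3(BJ)/def2-SVP in the gas phase is 18.8 kcal/mol below the minimum at the reactant end of the path, with H9-C8 at 1.10 Å (bond order 0.89), H9-C9 at 1.98 Å (0.05). From the point at 99% of that stretch the energy has 6.0 kcal/mol yet to fall to the minimum at the product end of the path. In the calculation the step has a reaction energy of -24.8 kcal/mol between the minima at the two ends of the path, in electronic energy at B3LYP-D3(BJ)/def2-SVP in the gas phase.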